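The forecaster could see two drawn molecules, ethanol `C[CH2:8][OH:2]` and the formate ester `N[O:5][CH:1]=O`, the two products `C[CH2:8][O:5]N` and `O=[CH:1][OH:2]`, and the four bonds that change. It could see no energy, no distance and no geometry of the saddle point. What anyone can read off the drawings is an exchange of partners. C8-O5 forms and O2-C1 forms. C8-O2 breaks and C1-O5 breaks. The four reacting atoms, two carbons and two oxygens, make a ring of four at the transition state. Each carbon gives up one oxygen and takes the other, while the hydrogen on O2 stays where it is.

The forecaster reasoned that the two sides should lie close in energy, since each carbon would only trade one single bond to oxygen for another. It expected a costly transition state, because the entering and the leaving oxygen would have to sit on the same side of the saturated carbon. The forecaster thought that the formyl carbon could take up the incoming oxygen by pushing electron density toward its carbonyl oxygen, and it judged that this would soften only that part of the cost. It also argued that neither partner would be strongly polarised and that no proton transfer would help, so that charge should have to build up in the ring unaided. From the near balance of the two sides the forecaster concluded that the transition state should be central. It expected the forming and the breaking bonds to be partly made there, with both C1-O5 and C8-O5 stretched beyond an ordinary single bond.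

Now the calculation, geometry before energy. The saddle point shows lengths of 2.22 Å for C8-O5 and 1.50 Å for O2-C1 and 2.16 Å for C8-O2 and 1.64 Å for C1-O5 at the transition state. Around the saturated carbon both contacts to oxygen are stretched, and C8-O2 at the transition state, 2.16 Å, is longer than C1-O5, 1.64 Å. For what those distances mean in bonding terms, by bond order is meant the Wiberg bond order in the IAO basis, by charge the IAO charge, at B3LYP-D3(BJ)/def2-SVP on the data set's geometries. At the formyl carbon the calculation gives an O2-C1 bond order of 0.77 at the transition state and a C1-O5 bond order of 0.60. At C8 it gives a C8-O5 bond order of 0.32 and a C8-O2 bond order of 0.32. On how far each bond at C8 has come: C8-O5 stands at 33% of its change in bond order, and C8-O2 stands at 67% of its change in bond order. On the two bonds at C1: O2-C1 stands at 70% of its change in bond order, and C1-O5 stands at 47% of its change in bond order. Over the whole ring, the four forming and breaking bonds have made 54% of their change in bond order on average, and the calculation gives a synchronicity of 0.83 at the transition state. The charges it gives in the ring are 0.00 e on C8 at the transition state, -0.50 e on O2 and 0.41 e on C1.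

What does this ring cost? For the energies, the level is B3LYP-D3/TZVP in the gas phase and the energies are given in electronic energy, unless something else is named; a barrier is counted from the separate reactants, each as the data set optimised it on its own. The RGD1 data set gives the energies, at B3LYP-D3/TZVP; ours, on the set's geometries, are the bond orders and charges, at B3LYP-D3(BJ)/def2-SVP; the set assigned the saddle point to this reaction with a trained classifier, and it reports no path followed from it at a DFT level. The calculation gives a 63.5 kcal/mol barrier in electronic energy at B3LYP-D3/TZVP in the gas phase (above the separate reactants, each as the data set optimised it on its own). Between the two sides it gives a reaction energy of 1.4 kcal/mol in electronic energy at B3LYP-D3/TZVP in the gas phase (between the molecules of the two sides, each as the data set optimised it on its own). For the way back it gives a 62.1 kcal/mol reverse barrier in electronic energy at B3LYP-D3/TZVP in the gas phase (above the separate products, each as the data set optimised it on its own).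

That leaves the forecast, item by item. On the height of the barrier: the blind forecast of 60.0 kcal/mol for the barrier in electronic energy at B3LYP-D3/TZVP in the gas phase (above the separate reactants, each as the data set optimised it on its own) lies 3.5 kcal/mol under the calculated value. On the position of the transition state: the blind forecast that the transition state would be central holds: the transition state is central. On the forming bond at the saturated carbon: the blind forecast of 2.00 Å for C8-O5 at the transition state is 0.22 Å shorter than the calculated value. On the breaking bond at the formyl carbon: the forecast of 1.90 Å for C1-O5 is 0.26 Å longer than the calculated value.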